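Start with what the drawing tells you, before any energy comes in. Here are the two molecules: `Fc1c(F)c(F)c([N:5]=[N+:9]=[N-:7])c(F)c1F` and `FC(F)[C:2]#[CH:1]`. What sits on the azide? N5 carries a pentafluorophenyl ring, N9 is the central nitrogen, and N7 is the terminal nitrogen with no substituent. And on the alkyne? C2 carries the difluoromethyl group, while C1 carries a hydrogen. So each reacting unit has one substituted end and one bare end.

Now ask what must happen. N5 and N7 each have to bond to one alkyne carbon, and there are two ways to pair them. Here is the substituted carbon at substituted nitrogen path: `Fc1c(F)c(F)c([N:5]=[N+:9]=[N-:7])c(F)c1F.FC(F)[C:2]#[CH:1]>>Fc1c(F)c(F)c(-[n:5]2[n:9][n:7][cH:1][c:2]2C(F)F)c(F)c1F`. In it N5-C2 and N7-C1 form. The difluoromethyl group and the aryl ring then stand on neighbouring ring atoms. Here is the substituted carbon at terminal nitrogen path: `Fc1c(F)c(F)c([N:5]=[N+:9]=[N-:7])c(F)c1F.FC(F)[C:2]#[CH:1]>>Fc1c(F)c(F)c(-[n:5]2[n:9][n:7][c:2](C(F)F)[cH:1]2)c(F)c1F`. In it N5-C1 and N7-C2 form. C1 now lies between N5 and C2, and you can see that the two groups stand on ring atoms that are not neighbours. Two bonds form on each path, and either way the product holds a ring of five atoms.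

What would you say from the structures alone? Listen to a blind forecaster. The forecaster reasoned that the difluoromethyl group would leave C1 as the electron-poor end of the triple bond, and that C1 would accept best. The forecaster reasoned that N5 would be the azide end that best donates into the alkyne. The forecaster argued that matching N5 with C1 and N7 with C2 would give the better orbital overlap. The forecaster pictured the difluoromethyl group and the aryl ring pushed toward each other on the other path, with the fluorines of both groups repelling; it thought that the alternative would keep them far apart. The forecaster judged that the electron-poor aryl azide would mute the electronic preference, and that the gap would not be very large. The forecaster expected that the substituted carbon at terminal nitrogen path would have the lower barrier.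

Unless something else is named, an energy here is an electronic energy at ωB97M-V/def2-TZVP on geometries from B3LYP-D3(BJ)/def2-SVP in the gas phase and a barrier is counted from the separated molecules. Now the two barriers: the blind forecast that the substituted carbon at terminal nitrogen path would have the lower barrier does not hold: the barrier in electronic energy above the separated molecules at ωB97M-V/def2-TZVP//B3LYP-D3(BJ)/def2-SVP in the gas phase on the substituted carbon at terminal nitrogen path, 16.6 kcal/mol, is higher than that on the substituted carbon at substituted nitrogen path, 14.8 kcal/mol. The blind forecast of 2.0 kcal/mol for the gap by which the substituted carbon at terminal nitrogen path would lie below the other, both barriers taken in electronic energy above the separated molecules at ωB97M-V/def2-TZVP//B3LYP-D3(BJ)/def2-SVP in the gas phase, came out 3.8 kcal/mol too large.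

Where does that leave the two paths? The barrier in electronic energy above the separated molecules at ωB97M-V/def2-TZVP//B3LYP-D3(BJ)/def2-SVP in the gas phase of the substituted carbon at substituted nitrogen path lies 1.8 kcal/mol below that of the substituted carbon at terminal nitrogen path. The substituted carbon at substituted nitrogen path is favoured over the substituted carbon at terminal nitrogen path, of the paths computed.

Now look inside the transition states. How far have the new bonds come? Bond orders are Wiberg bond orders in the IAO basis, at B3LYP-D3(BJ)/def2-SVP. The transition state is early in both paths. Begin with the substituted carbon at substituted nitrogen path, where the forming bonds are N5-C2 and N7-C1. N5-C2 has covered 20% of the way to its product bond order at the transition state of the substituted carbon at substituted nitrogen path, and N7-C1 has covered 25% of the way to its product bond order. Turn to the substituted carbon at terminal nitrogen path, with N5-C1 and N7-C2 as its forming bonds. N5-C1 has covered 21% of the way to its product bond order at the transition state of the substituted carbon at terminal nitrogen path, and N7-C2 has covered 23% of the way to its product bond order. At the transition state of the substituted carbon at terminal nitrogen path, N7-C2 and N5-C1 are about equally far along. Set the two paths side by side: the mean share of their change in bond order that the two forming bonds have made at the transition state of the substituted carbon at terminal nitrogen path, 22%, and that at the transition state of the substituted carbon at substituted nitrogen path, 22%, are about the same.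

Do the two new bonds keep pace with each other on each path? The synchronicity puts one figure on that question: the synchronicity at the transition state of the substituted carbon at substituted nitrogen path, 0.90, is smaller than that at the transition state of the substituted carbon at terminal nitrogen path, 0.96.

What about the products at the end of each path? The reaction energy in electronic energy between the separate, relaxed molecules of the two sides at ωB97M-V/def2-TZVP//B3LYP-D3(BJ)/def2-SVP in the gas phase on the substituted carbon at terminal nitrogen path, -74.4 kcal/mol, and that on the substituted carbon at substituted nitrogen path, -73.7 kcal/mol, are about the same.

One more pair of barriers remains: the barrier in electronic energy above the separated molecules at B3LYP-D3(BJ)/def2-SVP in the gas phase on the substituted carbon at substituted nitrogen path, 8.4 kcal/mol, is lower than that on the substituted carbon at terminal nitrogen path, 10.8 kcal/mol.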